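Look at the drawing before anything else, and tell me what you see around the reacting atoms: in `CC(=O)OC[C:10](=[C:4]=[O:6])[C:3](C)=[O:8]`, C10 is bonded to the ketene carbon C4 and to the acetyl carbon C3, and C10 also carries an acetoxymethyl group. Replace that group with an oxazol-2-yl ring and you have `CC(=O)C(=C=O)c1ncco1`. Nothing else differs between the two molecules, and each meets formaldehyde, `C=O`.

What happens when they meet? The reaction as drawn is `CC(=O)OC[C:10](=[C:4]=[O:6])[C:3](C)=[O:8].[CH2:2]=[O:7]>>CC(=O)OC[C:10]1=[C:3](C)[O:8][CH2:2][O:7][C:4]1=[O:6]`. You can see that O8-C2 forms and C4-O7 forms. C3-C10 rises to a double bond, while C10-C4, O8-C3 and C2-O7 each drop to a single bond. The product, `CC(=O)OC[C:10]1=[C:3](C)[O:8][CH2:2][O:7][C:4]1=[O:6]`, holds a six-membered ring. So where does the change sit? C10 is the end of neither forming bond, but it stands next to C4, which is an end of C4-O7.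

Now, what would you expect from the structures alone? The forecaster reasoned that C4 would be the electrophilic site, open to attack by O7. It expected the acetoxymethyl group to behave almost like a plain saturated substituent. It expected the oxazol-2-yl ring to pull electron density out of C4 and make C4 a better acceptor. The forecaster judged that conjugation would offset part of that pull, but it thought the activation of C4 should dominate. The forecaster concluded that the oxazol-2-yl member would have the lower barrier, and it guessed a size for the gap.

The level is ωB97M-V/def2-TZVP//B3LYP-D3(BJ)/def2-SVP in the gas phase and the energies are given in electronic energy, unless something else is named; a barrier is counted from the separated molecules. On the direction of the effect, the blind forecast that the oxazol-2-yl member would have the lower barrier holds: the barrier in electronic energy above the separated molecules at ωB97M-V/def2-TZVP//B3LYP-D3(BJ)/def2-SVP in the gas phase for the acetoxymethyl member, 7.0 kcal/mol, is higher than that for the oxazol-2-yl member, 5.3 kcal/mol. The blind forecast of 2.0 kcal/mol for the gap by which the oxazol-2-yl member would lie below the other, both barriers taken in electronic energy above the separated molecules at ωB97M-V/def2-TZVP//B3LYP-D3(BJ)/def2-SVP in the gas phase, came out 0.3 kcal/mol too large, which counts as a hit. Read from one member to the other, the barrier in electronic energy above the separated molecules at ωB97M-V/def2-TZVP//B3LYP-D3(BJ)/def2-SVP in the gas phase of the acetoxymethyl member lies 1.7 kcal/mol above that of the oxazol-2-yl member.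

Now you can turn to the transition states. By bond order is meant the Wiberg bond order in the IAO basis, at B3LYP-D3(BJ)/def2-SVP. C10 is bonded to C4, so take C4-O7 now. For this bond, C4-O7 at the transition state of the acetoxymethyl member, 2.17 Å, is longer than that bond at the transition state of the oxazol-2-yl member, 2.11 Å. What about both forming bonds within each member? In the acetoxymethyl member, O8-C2 at the transition state of the acetoxymethyl member, 2.16 Å, and C4-O7, 2.17 Å, are about the same. The oxazol-2-yl member shows lengths of 2.14 Å for O8-C2 and 2.11 Å for C4-O7 at the transition state of the oxazol-2-yl member. How do the two bonds compare in progress? O8-C2 and C4-O7 are about equally far along at the transition state of the acetoxymethyl member. For the other member, at the transition state of the oxazol-2-yl member, C4-O7 and O8-C2 are about equally far along. Across the pair, the two members are about the same in the O8-C2 distance, the mean share of their change in bond order that the two forming bonds have made and the synchronicity, all at the transition state. And the position on the path? The transition state is early in both members.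

Where does the step end? The reaction energy in electronic energy between the separate, relaxed molecules of the two sides at ωB97M-V/def2-TZVP//B3LYP-D3(BJ)/def2-SVP in the gas phase for the oxazol-2-yl member, -34.8 kcal/mol, and that for the acetoxymethyl member, -35.1 kcal/mol, are about the same. One last pair of barriers remains for you to read: the barrier in electronic energy above the separated molecules at B3LYP-D3(BJ)/def2-SVP in the gas phase for the oxazol-2-yl member, 0.7 kcal/mol, is lower than that for the acetoxymethyl member, 2.7 kcal/mol.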